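Start with the groups on and beside the reacting atoms in the step in front of you: `C[C:7]1=[CH:1][CH:3]=[C:8](C2OCCO2)[CH2:2][S:6](=O)(=O)[CH2:5]1>>C[C:7](/[CH:1]=[CH:3]\[C:8](C1OCCO1)=[CH2:2])=[CH2:5].O=[S:6]=O`. The step drawn here, read from left to right, is a cheletropic loss of sulfur dioxide from a 2,7-dihydrothiepine 1,1-dioxide to a hexa-1,3,5-triene whose middle double bond is cis along the chain. What do you see at sulfur? S6 is the sulfonyl sulfur of a seven-membered ring, carrying two oxo oxygens and joined to the ring carbons C2 and C5. And what do those two carbons bear? Each is a methylene group with two hydrogens, and each has one further ring neighbour, an alkene carbon: C2 is joined to C8, and C5 to C7. What sits on those neighbours? C8 bears a five-membered dioxolane ring, attached through the carbon between its two oxygens, and C7 bears a methyl group. Double bonds in the ring join C7 to C1 and C3 to C8, while C1 and C3 each carry one hydrogen and are joined to each other by a single bond. Which bonds break? Two of them, C2-S6 and C5-S6, and S6 leaves with its two oxygens as sulfur dioxide, `O=S=O`. What is new in the triene, `[CH2:5]=[C:7](C)/[CH:1]=[CH:3]\[C:8](=[CH2:2])C1OCCO1`? C2 and C5 are now methylene ends of the chain; C2-C8, C7-C5 and C3-C1 each rise to a double bond, and C1-C7 and C8-C3 each drop to a single bond. Electronic energies in the gas phase, barriers from the reactant at its lowest located minimum; both levels on geometries from B3LYP-D3(BJ)/def2-SVP. 20.9 kcal/mol at B3LYP-D3(BJ)/def2-SVP, 37.7 kcal/mol at ωB97M-V/def2-TZVP: this step's barrier moves by +16.8 kcal/mol between the two. Computed alike, 137 steps of its class show a median move of +16.9 kcal/mol; eight of ten of those steps lie between +16.2 kcal/mol and +17.3 kcal/mol: this step lies inside that span. For a next step of this class computed alike, add the class's median to its barrier at B3LYP-D3(BJ)/def2-SVP and allow 0.7 kcal/mol either way for the barrier at ωB97M-V/def2-TZVP: no fewer than eight of ten counted steps lay within the allowance. 16.8 kcal/mol is this step's miss with nothing added, 0.1 kcal/mol its miss with the median added (20.9 kcal/mol gives 37.8 kcal/mol, against 37.7 kcal/mol at ωB97M-V/def2-TZVP); the second is within the allowance. This step is itself among the 137 steps counted.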